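`O=[c:2]1[o:9][c:1](-c2cccc(C3CCCC3)c2)[n:3][s:8]1`

The reactant is a five-membered ring. C1 carries a phenyl ring, and that phenyl ring bears a cyclopentyl group at its meta position. C1 is also bonded to N3 and O9. C2 is the carbonyl carbon, bonded to O9 and S8, and N3 is bonded to S8. The step as drawn is `O=[c:2]1[o:9][c:1](-c2cccc(C3CCCC3)c2)[n:3][s:8]1>>O=[C:2]=[O:9].c1cc(C2CCCC2)cc([C:1]#[N+:3][S-:8])c1`

Two bonds break: C1-O9 and S8-C2. The carbonyl carbon leaves with O9 and its exocyclic oxygen. C1, N3 and S8 remain a chain, with the aryl group still on C1, and the product draws C1-N3 as a triple bond. As drawn, from left to right, this step is a loss of carbon dioxide from a 1,3,4-oxathiazol-2-one to a nitrile sulfide.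

How high is the saddle point of this step, and how far apart do the two sides lie? The saddle point and the minima on both sides were optimised at B3LYP-D3(BJ)/def2-SVP, and each further level here is a single point on those structures. What follows is electronic energy at B3LYP-D3(BJ)/def2-SVP in the gas phase wherever nothing else is named, with each barrier counted from the reactant at its lowest located minimum. The climb to the saddle point comes out as a barrier of 33.5 kcal/mol in electronic energy above the reactant at its lowest located minimum at B3LYP-D3(BJ)/def2-SVP in the gas phase. The step as a whole carries a 14.5 kcal/mol reaction energy in electronic energy between the separate, relaxed molecules of the two sides at B3LYP-D3(BJ)/def2-SVP in the gas phase.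

What do other levels give for these structures, and how far does each stand from those two values? Begin with the closest name, B3LYP/def2-SVP. Here the calculation has a barrier of 33.3 kcal/mol in electronic energy above the reactant at its lowest located minimum at B3LYP/def2-SVP//B3LYP-D3(BJ)/def2-SVP in the gas phase. For the two sides it has a 9.3 kcal/mol reaction energy in electronic energy between the separate, relaxed molecules of the two sides at B3LYP/def2-SVP//B3LYP-D3(BJ)/def2-SVP in the gas phase. Going from B3LYP-D3(BJ)/def2-SVP to B3LYP/def2-SVP//B3LYP-D3(BJ)/def2-SVP, in electronic energy in the gas phase, moves the barrier, counted from the reactant at its lowest located minimum, by 0.1 kcal/mol, which counts as about the same.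

Which values belong to ωB97X-D/def2-SVP, a level with the basis set of the two before it? The saddle point stands at a barrier of 40.0 kcal/mol in electronic energy above the reactant at its lowest located minimum at ωB97X-D/def2-SVP//B3LYP-D3(BJ)/def2-SVP in the gas phase. The two sides are separated by an 18.5 kcal/mol reaction energy in electronic energy between the separate, relaxed molecules of the two sides at ωB97X-D/def2-SVP//B3LYP-D3(BJ)/def2-SVP in the gas phase. Going from B3LYP-D3(BJ)/def2-SVP to ωB97X-D/def2-SVP//B3LYP-D3(BJ)/def2-SVP, in electronic energy in the gas phase, raises the barrier, counted from the reactant at its lowest located minimum, by 6.6 kcal/mol.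

The next two levels share a name and differ in basis set, so each needs its own question. What does M06-2X/6-31G(d) give? Its climb is a barrier of 40.8 kcal/mol in electronic energy above the reactant at its lowest located minimum at M06-2X/6-31G(d)//B3LYP-D3(BJ)/def2-SVP in the gas phase, and the step carries a 19.5 kcal/mol reaction energy in electronic energy between the separate, relaxed molecules of the two sides at M06-2X/6-31G(d)//B3LYP-D3(BJ)/def2-SVP in the gas phase. Going from B3LYP-D3(BJ)/def2-SVP to M06-2X/6-31G(d)//B3LYP-D3(BJ)/def2-SVP, in electronic energy in the gas phase, raises the barrier, counted from the reactant at its lowest located minimum, by 7.3 kcal/mol.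

And M06-2X/def2-TZVP? This time the saddle point stands at a barrier of 39.8 kcal/mol in electronic energy above the reactant at its lowest located minimum at M06-2X/def2-TZVP//B3LYP-D3(BJ)/def2-SVP in the gas phase. The two sides are separated by a 16.9 kcal/mol reaction energy in electronic energy between the separate, relaxed molecules of the two sides at M06-2X/def2-TZVP//B3LYP-D3(BJ)/def2-SVP in the gas phase. Going from B3LYP-D3(BJ)/def2-SVP to M06-2X/def2-TZVP//B3LYP-D3(BJ)/def2-SVP, in electronic energy in the gas phase, raises the barrier, counted from the reactant at its lowest located minimum, by 6.3 kcal/mol.

One level remains, PBE0-D3(BJ)/def2-TZVP, and the same two questions go to it. The climb comes out as a barrier of 40.3 kcal/mol in electronic energy above the reactant at its lowest located minimum at PBE0-D3(BJ)/def2-TZVP//B3LYP-D3(BJ)/def2-SVP in the gas phase. For the step as a whole the calculation has a 20.9 kcal/mol reaction energy in electronic energy between the separate, relaxed molecules of the two sides at PBE0-D3(BJ)/def2-TZVP//B3LYP-D3(BJ)/def2-SVP in the gas phase. Going from B3LYP-D3(BJ)/def2-SVP to PBE0-D3(BJ)/def2-TZVP//B3LYP-D3(BJ)/def2-SVP, in electronic energy in the gas phase, raises the barrier, counted from the reactant at its lowest located minimum, by 6.9 kcal/mol.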